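Question: for the ring opening `[O:7]1[NH:5][CH2:4][CH2:2][NH:6]1>>[NH:6]=[CH2:2].[O-:7][NH+:5]=[CH2:4]`, how high is the barrier, how long are the two breaking bonds at the saddle point, and where on the path does that saddle point lie?

On seeing the structures, the forecaster thought of a cycloaddition run backwards. The reactant `[CH2:2]1[CH2:4][NH:5][O:7][NH:6]1` is a saturated ring of five atoms. In it C2-C4 breaks and N6-O7 breaks, and the ring falls into two fragments, `C=N` and `C=[NH+][O-]`. No atom changes its neighbour otherwise. The forecaster reasoned that two strong single bonds would be traded for two weaker pi bonds and a separation of charge, a premise that is mistaken for N6-O7, which is a weak single bond. It reasoned that the two small fragments would have nothing to stabilise them, so the climb should be costly. From this the forecaster inferred that the transition state would be late, and it expected the barrier to follow from that cost.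

On the lengths, the forecaster judged the nitrogen-oxygen bond to be the weak one, with neighbouring lone pairs that would push it apart. It expected this bond to be stretched at the saddle point. The forecaster thought the carbon-carbon bond to be the stronger of the two. It nevertheless expected the carbon-carbon gap to be the wider one at the saddle point, because it assumed that overlap between carbons would set in only at long range.

Now the answer from the calculation, starting with geometry. The optimised reactant has C2-C4 at 1.56 Å at the reactant end of the path and N6-O7 at 1.43 Å. At the saddle point, where the reacting atoms form a ring of five atoms, the carbon-carbon bond appears as C2-C4 at 1.91 Å at the transition state. The forecast of 2.15 Å for C2-C4 is 0.24 Å longer than the calculated value. The other breaking bond is found as N6-O7 at 2.17 Å. For this distance, the forecast of 2.00 Å for N6-O7 is 0.17 Å shorter than the calculated value.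

The energy comes next, and its convention has to be fixed: unless something else is named, an energy here is an electronic energy at ωB97M-V/def2-TZVP on geometries from B3LYP-D3(BJ)/def2-SVP in the gas phase, and a barrier is counted from the minimum at the reactant end of the path. The climb from the ring to the saddle point comes out as a barrier in electronic energy above the minimum at the reactant end of the path at ωB97M-V/def2-TZVP//B3LYP-D3(BJ)/def2-SVP in the gas phase that comes to 29.7 kcal/mol. As to that height, the blind forecast of 39.0 kcal/mol for the barrier in electronic energy above the minimum at the reactant end of the path at ωB97M-V/def2-TZVP//B3LYP-D3(BJ)/def2-SVP in the gas phase lies 9.3 kcal/mol over the calculated value.

What remains is the place of the saddle point on the path. A note on the quantities used: bond orders are Wiberg bond orders in the IAO basis and charges are IAO charges, at B3LYP-D3(BJ)/def2-SVP. Bond by bond, C2-C4 has covered 43% of the way to its product bond order at the transition state, and N6-O7 has covered 64% of the way to its product bond order. In the computed bond orders, on average the two breaking bonds stand at 54% of their change in bond order. The blind forecast that the transition state would be late does not hold: the saddle point is central.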